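In the reactant `C[Se@:5](=[O:4])[CH2:9][CH2:2]C[Si](C)(C)C`, the selenium atom Se5 carries a methyl group, the oxygen O4 and the methylene carbon C9. The neighbouring carbon C2 holds H2 and a methylene group, and that methylene group bears the trimethylsilyl group. Silicon therefore stands one carbon away from C2. The reaction as drawn is `C[Si](C)(C)C[CH2:2][CH2:9][Se@:5](C)=[O:4]>>C[Se:5][OH:4].C[Si](C)(C)C[CH:2]=[CH2:9]`. The H2-C2 and C9-Se5 bonds break, the H2-O4 bond forms, C2-C9 rises to a double bond, and Se5-O4 drops to a single bond. The step drawn here, read from left to right, is a selenoxide syn elimination.

From these structures alone, one would expect an easy step. The forecaster reasoned that O4 should be basic enough to take H2 and that the weak C9-Se5 bond should give way readily. It thought that the tight cyclic arrangement should still cost some energy. The silyl group was thought to ease the climb slightly. The forecaster expected the reaction energy to be nearly thermoneutral and slightly downhill. It reasoned that the strong H2-O4 bond and the loss of the weak C9-Se5 bond should roughly offset the lost H2-C2 bond and the weakened selenium-oxygen bond.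

For the numbers that come next, unless something else is named, an energy here is an electronic energy at ωB97M-V/def2-TZVP on geometries from B3LYP-D3(BJ)/def2-SVP in the gas phase, and a barrier is counted from the reactant at its lowest located minimum. The calculation gives a barrier of 27.5 kcal/mol in electronic energy above the reactant at its lowest located minimum at ωB97M-V/def2-TZVP//B3LYP-D3(BJ)/def2-SVP in the gas phase. On the height of the climb, the blind forecast of 22.0 kcal/mol for the barrier in electronic energy above the reactant at its lowest located minimum at ωB97M-V/def2-TZVP//B3LYP-D3(BJ)/def2-SVP in the gas phase lies 5.5 kcal/mol under the calculated value.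

Other kinds of energy can be read at the same saddle point. Zero-point energy comes in with a barrier of 23.8 kcal/mol in electronic energy with zero-point energy above the reactant at its lowest located minimum at ωB97M-V/def2-TZVP//B3LYP-D3(BJ)/def2-SVP in the gas phase. The enthalpy counterpart is a barrier of 23.7 kcal/mol in enthalpy above the reactant at its lowest located minimum at ωB97M-V/def2-TZVP//B3LYP-D3(BJ)/def2-SVP in the gas phase. Free energy appears as a barrier of 23.8 kcal/mol in free energy (harmonic, 1 atm) above the reactant at its lowest located minimum at ωB97M-V/def2-TZVP//B3LYP-D3(BJ)/def2-SVP in the gas phase, and the treatment of low modes brings a barrier of 23.8 kcal/mol in free energy (low modes after Grimme, 1 atm) above the reactant at its lowest located minimum at ωB97M-V/def2-TZVP//B3LYP-D3(BJ)/def2-SVP in the gas phase. The standard state of a free energy for a dissolved species is a reference concentration, taken in place of a reference pressure, at which that species is counted. With that reference, the two free energies are a barrier of 23.8 kcal/mol in free energy (harmonic, 1 M) above the reactant at its lowest located minimum at ωB97M-V/def2-TZVP//B3LYP-D3(BJ)/def2-SVP in the gas phase and a barrier of 23.8 kcal/mol in free energy (low modes after Grimme, 1 M) above the reactant at its lowest located minimum at ωB97M-V/def2-TZVP//B3LYP-D3(BJ)/def2-SVP in the gas phase.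

The level of theory is the next thing to vary, and keeping the structures of the saddle point and of the minima on both sides as B3LYP-D3(BJ)/def2-SVP gave them, the barrier in electronic energy above the reactant at its lowest located minimum in the gas phase is 18.7 kcal/mol at B3LYP-D3(BJ)/def2-SVP, 25.3 kcal/mol at M06-2X/6-31G(d), 23.8 kcal/mol at PBE0-D3(BJ)/def2-TZVP and 27.5 kcal/mol at ωB97M-V/def2-TZVP. Going from B3LYP-D3(BJ)/def2-SVP to M06-2X/6-31G(d)//B3LYP-D3(BJ)/def2-SVP, in electronic energy in the gas phase, raises the barrier, counted from the reactant at its lowest located minimum, by 6.6 kcal/mol. Likewise, going from B3LYP-D3(BJ)/def2-SVP to PBE0-D3(BJ)/def2-TZVP//B3LYP-D3(BJ)/def2-SVP, in electronic energy in the gas phase, raises the barrier, counted from the reactant at its lowest located minimum, by 5.1 kcal/mol.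

The last question is where the step leads. The path ends on a reaction energy in electronic energy between the minima at the two ends of the path at ωB97M-V/def2-TZVP//B3LYP-D3(BJ)/def2-SVP in the gas phase that comes to -5.1 kcal/mol. The same path also carries a reaction energy in electronic energy between the minima at the two ends of the path at B3LYP-D3(BJ)/def2-SVP in the gas phase that comes to -7.7 kcal/mol. The step comes with a reaction energy in electronic energy between the separate, relaxed molecules of the two sides at ωB97M-V/def2-TZVP//B3LYP-D3(BJ)/def2-SVP in the gas phase that comes to 0.7 kcal/mol. The blind forecast of -3.0 kcal/mol for the reaction energy in electronic energy between the separate, relaxed molecules of the two sides at ωB97M-V/def2-TZVP//B3LYP-D3(BJ)/def2-SVP in the gas phase lies 3.7 kcal/mol under the calculated value.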